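Question: given `COC(=O)[C@]1(SC)C[C@H:8]2[CH:6]=[CH:2][C@@H:9]1[N:3]=[N:5]2>>COC(=O)[C@]1(SC)C[CH:8]=[CH:6][CH:2]=[CH:9]1.[N:5]#[N:3]`, what becomes of the bonds that have to break, C8-N5 and N3-C9, and of the bonds around them?

The step drawn here, read from left to right, is a retro-Diels-Alder loss of dinitrogen from the bicyclic adduct of an azine and an alkene.

Answer: the left side holds one bicyclic molecule, with C8 and C9 as its bridgeheads. Three bridges of two atoms each link these bridgeheads. The first is C6 and C2, joined by a double bond. The second is N5 and N3, also joined by a double bond, with N5 on C8 and N3 on C9. The third is a methylene carbon on C8 and, bonded to it, a ring carbon on C9 that carries a methyl ester group and a methylsulfanyl group. C8, C9, C6 and C2 each carry one hydrogen. On the way to the right side, C8-N5 breaks and N3-C9 breaks, and the two nitrogens leave as a separate molecule of dinitrogen, in which N5-N3 rises to a triple bond. C8-C6 rises to a double bond, C9-C2 rises to a double bond, and C2-C6 drops to a single bond. No pair of atoms that is unbonded on the left is bonded on the right. The carbon product is a single ring of six atoms with two conjugated double bonds.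

Each reaction energy is taken between the separate, relaxed molecules of the two sides; both levels are run on one set of geometries, from B3LYP-D3(BJ)/def2-SVP; the energies are electronic, in the gas phase. This step's reaction energy reads -37.3 kcal/mol at B3LYP-D3(BJ)/def2-SVP and -43.2 kcal/mol at B3LYP-D3(BJ)/def2-TZVP: the reaction energy shifts by -5.9 kcal/mol. In this class, with 538 steps counted, the shift has its median at -5.9 kcal/mol; -6.4 kcal/mol to -5.3 kcal/mol holds eight of ten; this step is among those counted and lies inside that span. For a further step in this class, the reaction energy at B3LYP-D3(BJ)/def2-TZVP is estimated as the one at B3LYP-D3(BJ)/def2-SVP less 5.9 kcal/mol, give or take 0.6 kcal/mol, that span's farthest reach from its median; it is the shift's spread that the margin measures: how near either level comes to the true value is another matter. Worked on this step, -37.3 kcal/mol less 5.9 kcal/mol makes -43.2 kcal/mol: the value at B3LYP-D3(BJ)/def2-TZVP, to the tenth.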